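What does this beta-lactone do as it gives off carbon dioxide, and what can we say about the barrier of that step? Look at the groups around the reacting atoms in `C=[C:5]1[O:9][C:3](=O)[C@@:4]1(C)C(F)(F)F>>C=[C:5]=[C:4](C)C(F)(F)F.O=[C:3]=[O:9]`. As drawn, from left to right, this step is a loss of carbon dioxide from a 4-alkylidene beta-lactone to an allene. The reactant holds a four-membered ring of C3, C4, C5 and O9. C5 carries an exocyclic methylene group through a double bond and is also bonded to the ring oxygen O9. C3 is a carbonyl carbon, bonded to O9 and C4. C4 is a quaternary carbon: besides C3 and C5, it bears a methyl group and a trifluoromethyl group. Two bonds of the ring break: C4-C3 and O9-C5. Two molecules result. C4-C5 rises to a double bond, and C5 now bears two double bonds, one to C4 and one to the methylene carbon, as the middle atom of the allene. C3-O9 rises to a double bond, and C3 now bears two double bonds to oxygen. Both barriers are electronic energies in the gas phase, counted from the reactant at its lowest located minimum, on geometries from B3LYP-D3(BJ)/def2-SVP. 48.4 kcal/mol at B3LYP-D3(BJ)/def2-SVP, 44.7 kcal/mol at B3LYP-D3(BJ)/def2-TZVP: this step's barrier moves by -3.7 kcal/mol between the two. In its class 62 steps are computed alike, median move -3.6 kcal/mol; between -4.0 kcal/mol and -2.8 kcal/mol fall eight of ten moves: this step lies inside that span. For a next step computed alike, put the B3LYP-D3(BJ)/def2-TZVP barrier at the B3LYP-D3(BJ)/def2-SVP barrier plus the class's median, allowance 0.8 kcal/mol: in the class itself that held for eight of ten or more of the steps. Left as they are, this step's two barriers are 3.7 kcal/mol apart; the sum with the median, 44.8 kcal/mol, is 0.1 kcal/mol off, within the allowance. The 62 steps counted include this step. B3LYP-D3(BJ)/def2-TZVP puts this step's barrier too low: on the same geometries ωB97M-V/def2-TZVP gives 51.7 kcal/mol.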